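`OC[C:8](/[CH:6]=[CH:2]\[CH:4]=[CH2:5])=[CH2:7]>>OC[C:8]1=[CH:6][CH:2]=[CH:4][CH2:5][CH2:7]1`

`CC(=O)N(C)[C:8](/[CH:6]=[CH:2]\[CH:4]=[CH2:5])=[CH2:7]>>CC(=O)N(C)[C:8]1=[CH:6][CH:2]=[CH:4][CH2:5][CH2:7]1`

One class holds both reactions shown: taken from left to right as drawn, either one is a 6 pi electrocyclic ring closure.

Single change between the two: the group on C8, hydroxymethyl in the hydroxymethyl member, acetyl(methyl)amino in the acetyl(methyl)amino member, where nitrogen is the atom attached to C8. Left-hand side of each: an open chain of six carbons, running C5, C4, C2, C6, C8, C7, with double bonds C5-C4, C2-C6 and C8-C7. Right-hand side: a six-membered ring of the same six carbons, with double bonds C4-C2 and C6-C8. The bond changes are the same for both members. New on the right: the C5-C7 single bond, which closes the ring, plus the double bonds C4-C2 and C6-C8. Gone from the left: the double bonds C5-C4, C2-C6 and C8-C7, each of which drops to a single bond. The group sits directly on C8 on both sides, so on an atom whose bonds change. On the left C8 carries it as the branch point of the chain, double-bonded to C7. On the right C8 is a ring atom, double-bonded to C6, and C7, one end of the new bond, is its neighbour.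

One definition serves both members: right-hand side less left-hand side, taken between the reactant and the product, each at its lowest located minimum; reactants and products keep their gas-phase structures, and the solvent model is applied to these in a single-point calculation; the level B3LYP-D3(BJ)/def2-SVP and electronic energy are common to the four reaction energies; lower means more negative or less positive, and a lower member is named only where the two differ by more than 1.0 kcal/mol. The hydroxymethyl member has a reaction energy of -20.1 kcal/mol in the gas phase, the acetyl(methyl)amino member one of -18.5 kcal/mol, so that the hydroxymethyl member lies 1.6 kcal/mol lower. The reaction energies in a conductor-like polarizable continuum model of acetonitrile are -19.8 kcal/mol (the hydroxymethyl member) and -18.2 kcal/mol (the acetyl(methyl)amino member); the two differ by 1.6 kcal/mol, with the hydroxymethyl member the lower. The difference, the acetyl(methyl)amino member's reaction energy less the hydroxymethyl member's, is what a formal exchange would cost or give: the acetyl(methyl)amino member's reaction forwards together with the hydroxymethyl member's backwards. The hydroxymethyl member's reaction energy shifts by +0.3 kcal/mol between the gas phase and the conductor-like model of acetonitrile; the acetyl(methyl)amino member's shifts by +0.3 kcal/mol; the difference is +1.6 kcal/mol both times: unchanged to the tenth. For 108 pairs from 88 reactions of the class, one reaction energy shifts by 0.4 kcal/mol and a pair's difference by 0.2 kcal/mol (median sizes); in eight pairs out of ten the difference changes by 0.6 kcal/mol at most; 81 pairs can be ranked in the gas phase, and in the conductor-like model of acetonitrile the ranking is unchanged in 73, reversed in none and lost, as too close, in 8; that count includes this pair. For a pair of the class that was not counted, the difference in the gas phase is kept as the estimate in the conductor-like model of acetonitrile, with 0.6 kcal/mol either way covering eight cases out of ten; the ranking is kept in 73 of 81 ranked pairs; single reaction energies are shifted at least twice as much, 0.4 kcal/mol against 0.2 kcal/mol in the median; the accuracy of the continuum model is not what these counts test. The rule holds exactly here: the difference is the same to the tenth at both settings; in the gas phase as in the conductor-like model of acetonitrile, the lower reaction energy belongs to the hydroxymethyl member.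

How often such an estimate holds was counted on some computed cases of the class; for further cases it may hold less often.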